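Let us put the step on the board: `N#C[C@H:8]1[C:7](=O)[CH:3]=[C:1]1C(F)(F)F>>N#C/[CH:8]=[C:1](/C(F)(F)F)[CH:3]=[C:7]=O`. The forecaster thought the carbonyl on C7 would do the main work of activating this step. The step drawn here, read from left to right, is an electrocyclic ring opening of a cyclobutenone to a vinylketene.

We read the drawing slowly. The reactant is a four-membered ring. C7 is the carbonyl carbon, C8 is the saturated ring carbon with the cyano group and one hydrogen, C1 bears the trifluoromethyl group, and C3 bears a hydrogen. In the drawn ring, C3 and C1 share the double bond, and C7-C8 joins the carbonyl carbon to the carbon with the cyano group. Reading from left to right, C7-C8 breaks. C1-C8 rises to a double bond. C7-C3 rises to a double bond as well, and C3-C1 drops to a single bond. On the right stands an open chain in which C7 keeps its oxygen.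

Now we follow the forecaster's thread. It reasoned that the transition state would gain delocalization into the forming ketene. It expected the cyano group on C8 to turn inward during the opening. The forecaster argued that this inward turn would bring the barrier below that of a plain cyclobutenone. The forecaster judged that the trifluoromethyl group would have a small effect, since it stood on a carbon that was not breaking away. The forecaster inferred a barrier height from these effects. The forecaster expected C7-C8 to be stretched past a normal single bond at the transition state, and it thought the bond would stay short of the separation in the product. The forecaster assumed the step would be close to thermoneutral, so the transition state should be neither early nor late.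

Now we turn to the calculation. The level is ωB97M-V/def2-TZVP//B3LYP-D3(BJ)/def2-SVP in the gas phase and the energies are given in electronic energy, unless something else is named; a barrier is counted from the reactant at its lowest located minimum. The path runs in one stage. How high is the climb? The ring opens over a 24.4 kcal/mol barrier in electronic energy above the reactant at its lowest located minimum at ωB97M-V/def2-TZVP//B3LYP-D3(BJ)/def2-SVP in the gas phase. The blind forecast of 29.0 kcal/mol for the barrier in electronic energy above the reactant at its lowest located minimum at ωB97M-V/def2-TZVP//B3LYP-D3(BJ)/def2-SVP in the gas phase came out 4.6 kcal/mol too high. Between the two sides of the drawn step we have a -10.9 kcal/mol reaction energy in electronic energy between the separate, relaxed molecules of the two sides at ωB97M-V/def2-TZVP//B3LYP-D3(BJ)/def2-SVP in the gas phase. At this level the step runs further downhill than the forecaster's guess of close to thermoneutral.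

Back to the ring and the bond that has to go. The optimised structures take us from C7-C8 measuring 1.60 Å at the reactant end of the path to C7-C8 measuring 2.15 Å at the transition state. The forecast of 2.12 Å for C7-C8 came out 0.03 Å too short, which counts as a hit.

Two more kinds of quantity remain on our list. By bond order is meant the Wiberg bond order in the IAO basis, by charge the IAO charge, at B3LYP-D3(BJ)/def2-SVP. On the carbonyl side of the breaking bond we have C7 with a charge of 0.40 e at the reactant end of the path, and then C7 with a charge of 0.44 e at the transition state. On the cyano side we have C8 with a charge of -0.20 e at the reactant end of the path, and then C8 with a charge of -0.28 e at the transition state.

How far have the bonds come at the saddle point? The bond that breaks shows a bond order of 0.38 for C7-C8, and C7-C8 stands at 59% of its change in bond order. Around the rest of the carbon chain we find a bond order of 1.25 for C7-C3, a bond order of 1.20 for C1-C8 and a bond order of 1.53 for C3-C1. The blind forecast that the transition state would be central holds: this is a central transition state.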